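`O=[C:9]1[CH2:4][C:5](c2ccccn2)=[C:1](C(F)(F)F)[CH2:7][O:2]1`

Let us start with the ring as drawn. It has six atoms: the carbonyl carbon C9, the ring oxygen O2, the methylene carbon C7, then C1 carrying the trifluoromethyl group, C5 carrying the pyridine ring, and the methylene carbon C4, which closes back to C9. The two substituents stand on the two ends of the ring double bond C5-C1. Each end of that double bond is joined through one methylene carbon to the ester unit, C4 on the carbonyl side and C7 on the oxygen side.

We write the step out on the board: `O=[C:9]1[CH2:4][C:5](c2ccccn2)=[C:1](C(F)(F)F)[CH2:7][O:2]1>>O=[C:9]=[O:2].FC(F)(F)[C:1]([C:5](c1ccccn1)=[CH2:4])=[CH2:7]`. Two bonds break, C4-C9 and C7-O2. Then O2-C9 rises to a double bond, and C9 leaves with both its oxygens as carbon dioxide. In the remaining four carbons, C4-C5 rises to a double bond, C1-C7 rises to a double bond, and C5-C1 drops to a single bond. The step drawn here, read from left to right, is a retro-hetero-Diels-Alder loss of carbon dioxide from a 3,6-dihydro-2-pyranone to a diene.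

How high is the saddle point of this step, and how far does that number differ from level to level? The saddle point and the minima on both sides are optimised at B3LYP-D3(BJ)/def2-SVP, and every other level we discuss is a single point on those geometries. Unless something else is named, an energy here is an electronic energy at B3LYP-D3(BJ)/def2-SVP in the gas phase, and a barrier is counted from the reactant at its lowest located minimum.

We take the shifts before the barriers. We begin with the level that shares its basis set with the geometry's own: going from B3LYP-D3(BJ)/def2-SVP to B3LYP/def2-SVP//B3LYP-D3(BJ)/def2-SVP, in electronic energy in the gas phase, raises the barrier, counted from the reactant at its lowest located minimum, by 1.4 kcal/mol. Next on the board, going from B3LYP-D3(BJ)/def2-SVP to PBE0-D3(BJ)/def2-TZVP//B3LYP-D3(BJ)/def2-SVP, in electronic energy in the gas phase, raises the barrier, counted from the reactant at its lowest located minimum, by 2.6 kcal/mol. The third name brings us to this: going from B3LYP-D3(BJ)/def2-SVP to M06-2X/6-311+G(d,p)//B3LYP-D3(BJ)/def2-SVP, in electronic energy in the gas phase, raises the barrier, counted from the reactant at its lowest located minimum, by 5.8 kcal/mol. For the last name on the board, going from B3LYP-D3(BJ)/def2-SVP to ωB97X-D/6-311+G(d,p)//B3LYP-D3(BJ)/def2-SVP, in electronic energy in the gas phase, raises the barrier, counted from the reactant at its lowest located minimum, by 3.6 kcal/mol.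

Now the barriers themselves, in the same order. We begin with a 40.5 kcal/mol barrier in electronic energy above the reactant at its lowest located minimum at B3LYP-D3(BJ)/def2-SVP in the gas phase. Beside it we write a 41.9 kcal/mol barrier in electronic energy above the reactant at its lowest located minimum at B3LYP/def2-SVP//B3LYP-D3(BJ)/def2-SVP in the gas phase. Next stands a 43.1 kcal/mol barrier in electronic energy above the reactant at its lowest located minimum at PBE0-D3(BJ)/def2-TZVP//B3LYP-D3(BJ)/def2-SVP in the gas phase. Then comes a 46.3 kcal/mol barrier in electronic energy above the reactant at its lowest located minimum at M06-2X/6-311+G(d,p)//B3LYP-D3(BJ)/def2-SVP in the gas phase. The row closes with a 44.1 kcal/mol barrier in electronic energy above the reactant at its lowest located minimum at ωB97X-D/6-311+G(d,p)//B3LYP-D3(BJ)/def2-SVP in the gas phase.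

What about the two ends of the step, the ring on one side and carbon dioxide with the diene on the other? We give that a row of its own, in the same order. It opens with a 4.2 kcal/mol reaction energy in electronic energy between the separate, relaxed molecules of the two sides at B3LYP-D3(BJ)/def2-SVP in the gas phase. Beside it goes a -0.2 kcal/mol reaction energy in electronic energy between the separate, relaxed molecules of the two sides at B3LYP/def2-SVP//B3LYP-D3(BJ)/def2-SVP in the gas phase. Next we write a 5.9 kcal/mol reaction energy in electronic energy between the separate, relaxed molecules of the two sides at PBE0-D3(BJ)/def2-TZVP//B3LYP-D3(BJ)/def2-SVP in the gas phase. Then comes a 2.7 kcal/mol reaction energy in electronic energy between the separate, relaxed molecules of the two sides at M06-2X/6-311+G(d,p)//B3LYP-D3(BJ)/def2-SVP in the gas phase. The board ends with a 1.3 kcal/mol reaction energy in electronic energy between the separate, relaxed molecules of the two sides at ωB97X-D/6-311+G(d,p)//B3LYP-D3(BJ)/def2-SVP in the gas phase.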